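Question: for the step `C[N+:6](C)(C)[N-:3][C:1](=[O:7])[c:8]1cccc(C#N)c1>>C[N:6](C)C.N#Cc1ccc[c:8]([N:3]=[C:1]=[O:7])c1`, where does the transition state lie, how high is the barrier, and in what sequence do the bonds change?

The negative formal charge sits on N3, and the positive formal charge sits on its neighbour N6, which bears three methyl groups. On its other side N3 is bonded to C1, the carbonyl carbon, which carries O7 as a double-bonded oxygen. C1 is also bonded to C8, a carbon of a benzene ring, and a cyano group stands on that ring meta to C8. On the right of the arrow the two formal charges are gone: `C[N:6](C)C` holds N6 with its three methyl groups, and `N#Cc1ccc[c:8]([N:3]=[C:1]=[O:7])c1` holds C8 bonded to N3, with N3 double-bonded to C1 and C1 double-bonded to O7. The cyano group is drawn alike on both sides. Read from the drawing, C8-N3 forms, C8-C1 breaks and N3-N6 breaks, and C1-N3 rises to a double bond. The step drawn here, read from left to right, is a Curtius-type rearrangement of an N-acyl aminimide, the carbon group passing from the acyl carbon to nitrogen as the tertiary amine leaves.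

Three bonds have to be followed, and each of them touches C8 or N3. The path runs in one stage. The charges are IAO charges and the bond orders are of Wiberg's kind, in the IAO basis.

Do these three bonds change together or one after the other? Along the path N3-N6 changes before C8-N3, and along the path C8-C1 lags behind N3-N6. Where along the stretch does each bond make its change? N3-N6 reaches half of its change at 31% of the stretch of the path in which the bonds change, C8-C1 reaches half of its change at 49% of that stretch, and C8-N3 reaches half of its change at 51% of that stretch.

Where does the transition state lie? The transition state comes at 43% of that stretch. How far have the three bonds come in bond order at that saddle point? The three forming and breaking bonds have made 50% of their change in bond order at the transition state, on average: by that measure (under 40% early, over 60% late) it is central; where it lies on the way, in per cent of the stretch, is another measure. Which of them stands furthest along there? N3-N6 is further along than C8-N3 at the transition state, and N3-N6 is further along than C8-C1 at the transition state.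

The height of this saddle point is the next thing to settle. Unless something else is named, an energy here is an electronic energy at B3LYP-D3(BJ)/def2-SVP in the gas phase, and a barrier is counted from the minimum at the reactant end of the path. How high is the barrier? The calculation gives a barrier of 37.7 kcal/mol in electronic energy above the minimum at the reactant end of the path at B3LYP-D3(BJ)/def2-SVP in the gas phase. Beside that number stands a barrier of 41.3 kcal/mol in electronic energy above the minimum at the reactant end of the path at ωB97M-V/def2-TZVP//B3LYP-D3(BJ)/def2-SVP in the gas phase.

Next look at the three bonds around C8 and N3. At 49% of the stretch of the path in which the bonds change the electronic energy at B3LYP-D3(BJ)/def2-SVP in the gas phase is 36.5 kcal/mol above the minimum at the reactant end of the path, with C8-N3 at 1.80 Å (bond order 0.50), C8-C1 at 1.71 Å (0.49), N3-N6 at 2.25 Å (0.17).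

Then C8 and C1 are the atoms to look at. At 97% of that stretch the energy is -1.7 kcal/mol, with C8-N3 at 1.43 Å (bond order 0.96), C8-C1 at 2.11 Å (0.06), N3-N6 at 2.69 Å (0.01).

At 97% of that stretch the path is not yet at its end: the energy there lies 23.6 kcal/mol above the minimum at the product end of the path. The step has a reaction energy of -25.3 kcal/mol in electronic energy between the minima at the two ends of the path at B3LYP-D3(BJ)/def2-SVP in the gas phase.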